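Which bonds change in `N#CC[N:1]=[N+:2]=[N-:3].C/[CH:6]=[CH:9]\C#N>>C[C@@H:6]1[N:1](CC#N)[N:2]=[N:3][C@@H:9]1C#N`, how far is its barrier corrected between two kinds of energy, and what margin goes with a further reaction of its class?

Two bonds have to be made, N1-C6 and N3-C9. N1-N2 drops to a single bond, and C6-C9 drops to a single bond. As drawn, from left to right, this step is a 1,3-dipolar cycloaddition of an azide to an alkene.

The azide is `N#CC[N:1]=[N+:2]=[N-:3]`. Its three nitrogens form a chain, N1, N2, N3, linked by double bonds as drawn, with a formal positive charge on N2 and a formal negative charge on N3. N1 carries a methylene group, and that methylene group carries a cyano group; N3 is the open end of the chain and bears no substituent. The alkene is `C/[CH:6]=[CH:9]\C#N`. C6 bears a methyl group and one hydrogen, C9 bears a cyano group and one hydrogen, and the methyl and cyano groups are drawn cis across the double bond.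

The azide offers N1 and N3 as its two ends, and the alkene offers C6 and C9. The pairing as drawn joins N1, the nitrogen with the methylene group, to C6, the carbon with the methyl group, and it joins N3, the open end, to C9, the carbon with the cyano group. Neither cyano group takes part in any bond change, every atom of both molecules stays in the product, and no bond is broken outright.

The product `C[C@H:6]1[C@@H:9](C#N)[N:3]=[N:2][N:1]1CC#N` holds a new ring of five atoms, made up of N1, N2, N3, C9 and C6. N1 now bears three single bonds, to its methylene group, N2 and C6, and carries no formal charge; N3 bears a double bond to N2 and a single bond to C9, and N2 has lost its formal charge as well; C6 and C9 are drawn as stereocentres.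

Both barriers count from the separated molecules, at B3LYP-D3(BJ)/def2-SVP, with geometries and harmonic frequencies of that level, as ideal gases at 298.15 K and 1 atm each; in this class two molecules meet at the saddle point. Added here are the changes in zero-point energy and thermal enthalpy and the entropy term, which is minus the temperature times the change in entropy. 13.5 kcal/mol in electronic energy, 27.3 kcal/mol in free energy: a correction of +13.8 kcal/mol. The entropy term alone comes to +13.2 kcal/mol: at the saddle point two molecules move as one unit, and free motion has turned into vibration. In the 470 reactions counted for this class the median correction is +13.9 kcal/mol, four in five from +12.9 kcal/mol to +15.1 kcal/mol; here it lies inside that range. For a further reaction of the class: its electronic barrier plus 13.9 kcal/mol, margin 1.2 kcal/mol: enough in at least four of five counted reactions. This reaction's own sum, 27.4 kcal/mol, misses the computed 27.3 kcal/mol by 0.1 kcal/mol: inside the margin.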